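Let's begin with the drawing, and I want you to read it before we touch any number: `C#[C:2][C:1](N)=O.N[CH:6]=[O:9]>>C#[C:2][CH:6](N)[O:9][C:1](N)=O`. What sits on the reacting atoms? In the first molecule, C1 carries an amino group and a carbonyl oxygen, and its neighbour C2 is the inner carbon of the alkyne, with the terminal alkyne carbon beyond it. In the second molecule, C6 carries an amino group, a hydrogen and the carbonyl oxygen O9.

Now compare that with the product. Which bonds change? C2-C6 forms and C1-O9 forms. C1-C2 breaks, and C6-O9 drops to a single bond. You can see what this does to the skeleton: C1 keeps its amino group and its carbonyl oxygen, but its new neighbour is O9, and the alkyne now sits on C6. At the saddle point, the reacting atoms C1, C2, C6 and O9 form a ring of four atoms.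

That saddle point and the minima on both sides were optimised at B3LYP-D3(BJ)/def2-SVP, and every other level here is a single point on those geometries. So two questions are open. How high is the barrier for this step, and how far does that number differ from level to level?

Before any energy, you need the convention: what follows is electronic energy at B3LYP-D3(BJ)/def2-SVP in the gas phase wherever nothing else is named, with each barrier counted from the separated molecules.

We'll take the shifts first. What does the first of the other levels do? Going from B3LYP-D3(BJ)/def2-SVP to M06-2X/def2-TZVP//B3LYP-D3(BJ)/def2-SVP, in electronic energy in the gas phase, raises the barrier, counted from the separated molecules, by 1.4 kcal/mol. And the second? Going from B3LYP-D3(BJ)/def2-SVP to ωB97M-V/def2-TZVP//B3LYP-D3(BJ)/def2-SVP, in electronic energy in the gas phase, moves the barrier, counted from the separated molecules, by 0.6 kcal/mol, which counts as about the same.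

So how high is the step itself? With the saddle point and the minima on both sides kept as optimised at B3LYP-D3(BJ)/def2-SVP, the barrier in electronic energy above the separated molecules in the gas phase comes to 59.8 kcal/mol at B3LYP-D3(BJ)/def2-SVP, 61.1 kcal/mol at M06-2X/def2-TZVP and 60.3 kcal/mol at ωB97M-V/def2-TZVP.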